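Methyl member: `C[CH:1]=[C:8]=O.COC[CH:3]=[O:7]>>COC[C@H:3]1[C@H:1](C)[C:8](=O)[O:7]1`

Fluoro member: `O=[C:8]=[CH:1]F.COC[CH:3]=[O:7]>>COC[C@@H:3]1[C@@H:1](F)[C:8](=O)[O:7]1`

One class holds both reactions shown: taken from left to right as drawn, either one is a [2+2] cycloaddition of a ketene with a carbonyl compound to a beta-lactone.

Same aldehyde on the left-hand side of both reactions, with C3 double-bonded to O7 and a methoxymethyl group on C3. Beside it stands a ketene in each case, with C1 double-bonded to C8 and C8 double-bonded to its oxygen. The right-hand side of each is a single molecule, a beta-lactone: a four-membered ring of C1, C3, O7 and C8, with the carbonyl oxygen on C8. Two bonds are new, for both members alike: C1-C3 forms and C8-O7 forms. C1-C8 drops to a single bond, and C3-O7 drops to a single bond. The one group changed is the one on C1: methyl in the methyl member, fluoro in the fluoro member. It sits directly on C1, on the left-hand and the right-hand side, so it is on an atom whose bonds change.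

Neither the kind of energy nor the medium changes: each number is an electronic reaction energy in the gas phase; one definition serves both members: right-hand side less left-hand side, taken between the separate, relaxed molecules of the two sides; the four numbers rest on the structures optimised at B3LYP-D3(BJ)/def2-SVP; reaction energies are ranked with their signs, the more negative being the lower, and not ranked at 1.0 kcal/mol or less apart.

At B3LYP-D3(BJ)/def2-SVP, -36.3 kcal/mol is computed as the reaction energy of the methyl member, -46.7 kcal/mol as that of the fluoro member: the fluoro member is lower in reaction energy by 10.4 kcal/mol.

The methyl member has a reaction energy of -37.0 kcal/mol at ωB97M-V/def2-TZVP, the fluoro member one of -47.7 kcal/mol; the difference comes to 10.7 kcal/mol, and the lower value belongs to the fluoro member.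

The fluoro member's reaction energy less the methyl member's equals the energy of an exchange on paper, in which the fluoro member's reaction runs forwards and the methyl member's backwards.

The methyl member's reaction energy shifts by -0.7 kcal/mol between B3LYP-D3(BJ)/def2-SVP and ωB97M-V/def2-TZVP; the fluoro member's shifts by -1.0 kcal/mol; the difference was -10.4 kcal/mol and becomes -10.7 kcal/mol: a change of 0.3 kcal/mol.

For this class the count runs over 461 pairs, which draw on 357 reactions: a pair's difference changes by a median of 0.4 kcal/mol, against 0.8 kcal/mol for a reaction energy alone, both as sizes; in eight pairs out of ten the change is 0.9 kcal/mol or less; for the 393 pairs that can be ranked at B3LYP-D3(BJ)/def2-SVP, the ranking at ωB97M-V/def2-TZVP is the same in 382, reversed in none and too close to call in 11; this pair was itself counted for the class.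

If a further pair from the class is to be judged, take the difference as it stands at B3LYP-D3(BJ)/def2-SVP and use that value at ωB97M-V/def2-TZVP: eight pairs out of ten stay within 0.9 kcal/mol; of the 393 ranked pairs the ranking survives in 382; a difference changes by 0.4 kcal/mol in the median, a reaction energy on its own shifts by 0.8 kcal/mol: at least twice as much; agreement between the two settings is counted; the accuracy of either level is a separate matter.

For this pair the rule is off by 0.3 kcal/mol, a miss within the 0.9 kcal/mol that covers eight pairs in ten; the fluoro member stays the lower member, at B3LYP-D3(BJ)/def2-SVP and at ωB97M-V/def2-TZVP.

How often such an estimate holds was counted on some computed cases of the class; for further cases it may hold less often.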